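Student: How close does a forecast made from the structures alone come to the calculation for this step?

Tutor: Let us begin with what the forecaster could see. It had the structures, the bonds that change, the level and the medium in front of it, and it saw no number of the calculation. We should look at the same drawing: `C1CC1[NH2+:5][BH3-:7].COC(=O)OC[CH:8]=[O:1]>>C1CC1[NH:5][BH2:7].COC(=O)OC[CH2:8][OH:1]`. As drawn, from left to right, this step is a transfer of two hydrogens from an amine borane to a carbonyl group. Partner A is `[BH3-:7][NH2+:5]C1CC1`, which bears H5, N5, B7 and H7, and partner B is `COC(=O)OC[CH:8]=[O:1]`, which bears O1 and C8.

Read the drawing slowly. In partner A, N5 carries the three-membered ring, H5 and B7, and B7 carries H7 and two further hydrogens. N5 bears the formal positive charge and B7 the formal negative one. In partner B, C8 is double-bonded to O1 and joined to a methylene group, and that methylene leads through an oxygen to the methyl carbonate end. Going across the arrow, H5-O1 and H7-C8 form, H5-N5 and B7-H7 break, and C8-O1 drops to a single bond.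

Now follow the forecaster's thinking. The forecaster expected B7-H7 to be stretched substantially at the transition state because it thought boron-hydrogen bonds long and weak and H7 already hydridic. It reasoned that H5-N5 should lengthen only modestly, because O1 would become basic enough to take H5 only as negative charge built up on it. The forecaster concluded that the transition state would be central. The forecaster reasoned that the barrier should be that of a neutral, uncatalysed process of this type.

Now we can turn to the calculation and take one item at a time. Unless something else is named, an energy here is an electronic energy at ωB97M-V/def2-TZVP on geometries from B3LYP-D3(BJ)/def2-SVP in the gas phase and a barrier is counted from the separated molecules. Which way do the frontier orbitals of the two partners pair up? The gap from the HOMO of partner A to the LUMO of partner B at B3LYP-D3(BJ)/def2-SVP, 6.3 eV, is smaller than the gap from the HOMO of partner B to the LUMO of partner A at B3LYP-D3(BJ)/def2-SVP, 7.9 eV.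

How high is the climb? One functional gives a barrier that comes to 2.0 kcal/mol above the separated molecules, in electronic energy at M06-2X/def2-TZVP//B3LYP-D3(BJ)/def2-SVP in the gas phase. The second figure is a barrier that comes to 3.3 kcal/mol above the separated molecules, in electronic energy at ωB97M-V/def2-TZVP//B3LYP-D3(BJ)/def2-SVP in the gas phase. The blind forecast of 23.0 kcal/mol for the barrier in electronic energy above the separated molecules at ωB97M-V/def2-TZVP//B3LYP-D3(BJ)/def2-SVP in the gas phase proved 19.7 kcal/mol too high. For the whole step, the calculation arrives at a reaction energy that comes to -26.4 kcal/mol between the separate, relaxed molecules of the two sides, in electronic energy at ωB97M-V/def2-TZVP//B3LYP-D3(BJ)/def2-SVP in the gas phase.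

What happens to the bond on nitrogen? The path runs from H5-N5 measuring 1.03 Å at the reactant end of the path to H5-N5 measuring 1.14 Å at the transition state. The forecast of 1.15 Å for H5-N5 proved 0.01 Å too long, which counts as a hit.

And the bond on boron? Here the path runs from B7-H7 measuring 1.23 Å at the reactant end of the path to B7-H7 measuring 1.39 Å at the transition state. The forecast of 1.40 Å for B7-H7 proved 0.01 Å too long, which counts as a hit.

What of the two new bonds? The saddle point has H5-O1 measuring 1.39 Å and H7-C8 measuring 1.36 Å. The finished alcohol has H5-O1 measuring 0.97 Å at the product end of the path and H7-C8 measuring 1.11 Å.

Next we look at the electrons at the saddle point. By bond order is meant the Wiberg bond order in the IAO basis, by charge the IAO charge, at B3LYP-D3(BJ)/def2-SVP. Charge passes between the molecules: partner A has given up 0.29 e of charge at the transition state, and partner B has taken up 0.29 e of charge at the transition state. At boron, the calculation sets B7 with a charge of -0.36 e at the reactant end of the path beside B7 with a charge of -0.15 e at the transition state. Of the two bonds being broken, the bond order of H5-N5 at the transition state, 0.60, is larger than that of B7-H7, 0.49. Of the two being made, the bond order of H7-C8 at the transition state, 0.44, is larger than that of H5-O1, 0.28.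

How far has each bond come? Along the path the bonds change in one stage. The optimised saddle point has a synchronicity of 0.84 at the transition state. H5-O1 has made 30% of its change in bond order at the transition state, and H7-C8 has made 47% of its change in bond order. H5-N5 has made 29% of its change in bond order, and B7-H7 has made 50% of its change in bond order. The four forming and breaking bonds have made 39% of their change in bond order on average. The blind forecast that the transition state would be central does not hold: the saddle point is early.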